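Which bonds change in the step `[CH2:7]=[NH+:1][CH2-:4].[H]/N=[CH:2]\N>>[H]/N=[C:2](\N)[CH2:4][NH:1][CH3:7]`, how far and which way is its barrier corrected, and what margin goes with a further step of its class? The bonds change in a ring of five atoms at the saddle point: C4, C2, H2, C7 and N1, in that order round the ring. Sorted by what happens to the bonds, this step stands with steps that start from two molecules, from a public data set, recomputed at one level, in which likewise a carbon-carbon bond forms, a carbon-hydrogen bond forms, a carbon-hydrogen bond breaks and a carbon-nitrogen double bond becomes a single bond. Membership goes by the changing bonds and by which of them share an atom, not by what else the molecules bear; the largest member has 10 non-hydrogen atoms. One molecule, `[CH2:7]=[NH+:1][CH2-:4]`, is a chain of three non-hydrogen atoms. C7 is a methylene carbon joined to N1 by a double bond. N1 bears one hydrogen and the formal positive charge. C4 is a methylene carbon joined to N1 by a single bond, and it bears the formal negative charge. The two charges stand on neighbouring atoms, and the molecule is neutral overall. The other molecule, `[H]/N=[CH:2]\N`, has one carbon, C2, and no formal charge. C2 bears H2, a doubly bonded nitrogen with one hydrogen, and an amino group joined by a single bond. In the step, C4-C2 forms at the carbon that holds H2. C2-H2 breaks, and C7-H2 forms at the other end of the chain. C7-N1 drops to a single bond. In the product `[H]/N=[C:2](\N)[CH2:4][NH:1][CH3:7]`, C2 bears the methylene carbon C4 in place of H2, C7 is a methyl carbon, and N1 is an uncharged amine nitrogen. One level throughout, B3LYP-D3(BJ)/def2-SVP, geometries and harmonic frequencies included; 298.15 K, ideal gases at 1 atm each; in this class two molecules meet at the saddle point; each barrier is taken from the separated molecules. Zero-point energy, thermal enthalpy and entropy all change on the way up; the first two changes, and minus the temperature times the third, make the electronic barrier a free energy of activation. This step's barrier is 18.3 kcal/mol in electronic energy and 29.7 kcal/mol in free energy: a correction of +11.4 kcal/mol. Taken alone the entropy term amounts to +12.4 kcal/mol; joining two freely moving molecules into one unit at the saddle point trades translation and rotation for vibration. +9.7 kcal/mol is the median correction over 64 of the class's steps, and +8.0 kcal/mol to +11.4 kcal/mol holds four in five of them; the step told here lies at the upper end of that range. With 9.7 kcal/mol added, the electronic barrier met the barrier in free energy within 1.7 kcal/mol in at least four of five counted steps; the same serves for a further step of the class. Here: 18.3 kcal/mol plus 9.7 kcal/mol makes 28.0 kcal/mol, against 29.7 kcal/mol computed: 1.7 kcal/mol apart, inside the margin.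

How often such an estimate holds was counted on some computed cases of the class; for further cases it may hold less often.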